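`[CH2:3]=[CH:4][CH:7]=[CH2:9].C/[CH:5]=[CH:8]/C=O`

The ring in which the bonds change has six atoms, C3, C4, C7, C9, C8 and C5, and the reaction as drawn is `[CH2:3]=[CH:4][CH:7]=[CH2:9].C/[CH:5]=[CH:8]/C=O>>C[C@@H:5]1[CH2:3][CH:4]=[CH:7][CH2:9][C@H:8]1C=O`. The step drawn here, read from left to right, is a Diels-Alder reaction. Two molecules stand on the left. One is butadiene, `[CH2:3]=[CH:4][CH:7]=[CH2:9]`, a chain of four carbons, C3, C4, C7 and C9, with its double bonds at C3-C4 and C7-C9 and a methylene end at each of C3 and C9. The other is the aldehyde `C/[CH:5]=[CH:8]/C=O`, whose double bond C5-C8 is drawn trans; C5 carries a methyl group and C8 a formyl group. One molecule stands on the right, the cyclohexene `C[C@@H:5]1[CH2:3][CH:4]=[CH:7][CH2:9][C@H:8]1C=O`. Two new bonds join the two molecules: C3-C5 forms and C9-C8 forms. C3-C4 drops to a single bond, C7-C9 drops to a single bond, and C5-C8 drops to a single bond. C4-C7 rises to a double bond. C5 and C8 each become a stereocentre, with the configurations as drawn. The class is one in which two molecules become one; the two reaction energies told here are taken between the separate, relaxed molecules of the two sides, as the product side's energy less the reactant side's; energies, geometries and harmonic frequencies alike come from B3LYP-D3(BJ)/def2-SVP, gas phase; 298.15 K, every species an ideal gas at 1 atm. In electronic energy the reaction energy is -40.9 kcal/mol, in free energy -22.1 kcal/mol: this step's correction comes to +18.8 kcal/mol. Two molecules end as one, so free motion has turned into vibration: the entropy term alone comes to +14.9 kcal/mol; the rest of the correction, +3.9 kcal/mol, is zero-point energy and thermal enthalpy. Taking every class together, over 22,021 computed steps in which two molecules become one, none larger than 28 non-hydrogen atoms, the corrections have their median at +18.1 kcal/mol; +16.1 kcal/mol to +19.7 kcal/mol holds four in five; where no class is known, add 18.1 kcal/mol to the electronic reaction energy and keep a margin of 2.0 kcal/mol. The margin is too narrow for some kinds of joining, though, whose correction is only about 15 kcal/mol. Within the class, over 4,078 counted steps, the correction has its median at +18.9 kcal/mol; +17.3 kcal/mol to +19.7 kcal/mol holds four of five; the step told here stands inside that range. On a further step of the class the estimate of the reaction energy in free energy is its electronic reaction energy plus 18.9 kcal/mol, give or take 1.6 kcal/mol, as far as that range reaches from the median; it is the correction's spread that the margin measures: how accurate the reaction energy is at this level is another matter. The coarser rule, worked on this step, gives -22.8 kcal/mol where the calculation has -22.1 kcal/mol: 0.7 kcal/mol apart, inside the coarser rule's margin of 2.0 kcal/mol. By the class's rule the estimate is -40.9 kcal/mol plus 18.9 kcal/mol, or -22.0 kcal/mol: a gap of 0.1 kcal/mol to the computed -22.1 kcal/mol, inside that rule's margin of 1.6 kcal/mol; the nearer estimate is the class's.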